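Notes on this step, as drawn: `c1[cH:6][cH:4][c:1](OC)c(c1)CCNC(=O)/C=C/c1c(C(=O)OCC)[nH]c2cc(ccc21)Cl.[CH3:5]>>c1c(Cl)ccc2c(/C=C/C(NCCC3=CC=[CH:6][C@H:4]([C:1]3OC)[CH3:5])=O)c([nH]c21)C(OCC)=O`.

The forecaster thought of the methyl radical as small and close to neutral in polarity, so polar effects should stay in the background. In kind, the step is an attack of a small carbon radical on a carbon of a six-membered aromatic ring. Reading the drawing: C1 bears the methoxy group, C4 is its ring neighbour and bears a hydrogen, and C6 is the other ring neighbour of C4. C4-C5 forms. In the product C4 carries the methyl carbon C5, and C4-C1 and C6-C4 are drawn as single bonds.

The forecaster expected the main electronic cost to be the start of giving up the ring's aromatic stabilisation. It expected the oxygen on C1 to stabilise the developing radical. The forecaster judged that the alkyl side chain would give a slight further benefit. The forecaster thought the long indole acrylamide chain too remote to matter much. The forecaster argued that the free energy barrier would be dominated by the cost of joining two separate species. The forecaster reasoned that the methyl radical would lose its translational and rotational freedom, and that low-frequency modes at the transition state would offset part of that cost. For the geometry, the forecaster assumed a moderately exothermic addition, so the transition state should be early. It reasoned that the forming bond would stay long there.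

Now the calculation. Gas-phase free energy (1 atm, 298 K, Grimme's treatment of low modes) is meant, counted from the isolated molecules. Energies and coordinates were obtained with the neural network potential OrbMol v2.

For the whole step the two sides are separated by a reaction energy of -2.2 kcal/mol between the isolated, relaxed molecules of the two sides. The addition itself faces a barrier that comes to 20.6 kcal/mol. The blind forecast of 17.5 kcal/mol for the barrier was 3.1 kcal/mol too low. A single initial conformer stands behind the barrier.

On to the geometry, beginning in the ring around the attacked carbon. The computation shows C4-C1 at 1.39 Å at the start of the path and C6-C4 measuring 1.39 Å at the start of the path. The saddle point of the addition shows C4-C1 measuring 1.41 Å in the transition structure and C6-C4 measuring 1.42 Å in the transition state. The adduct radical has C4-C1 of length 1.50 Å at the end of the path and C6-C4 measuring 1.50 Å in the path's last minimum.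

That leaves the bond between the methyl carbon and the ring, with C4-C5 of length 1.54 Å at the product end of the path and C4-C5 measuring 2.17 Å in the transition structure. The forecast of 2.27 Å for C4-C5 lay 0.10 Å too long. The potential aims to copy ωB97M-V in def2-TZVPD. The energy of the separated reactants was raised by four tenths of a kcal/mol, to agree with DFT on like steps.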